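Which bonds have to be made, and which have to lose order, in this reaction: `COC(OC)[C:5]#[N+:7][S-:6].C[C:2]#[C:9]C(F)(F)F>>COC(OC)[c:5]1[n:7][s:6][c:2](C)[c:9]1C(F)(F)F`? Two bonds are made, C5-C9 and S6-C2, and no bond breaks outright. Look at the left partner. C5 is the carbon of a triple bond to N7, N7 carries a formal positive charge, and S6, at the end of the chain, carries a formal negative charge. C5 also bears the dimethoxymethyl group. That chain of three atoms, C5, N7 and S6, is what you bring to the alkyne.

Now the right partner. C2 and C9 are the two carbons of its triple bond; C2 bears a methyl group and C9 bears a trifluoromethyl group. Which end goes where? You read it off the product: C5 is joined to C9, and S6 is joined to C2. So the carbon with the trifluoromethyl group stands next to the carbon with the dimethoxymethyl group, and the carbon with the methyl group stands next to sulfur.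

What does the product look like? Walk round it from C5 through N7, S6, C2 and C9, and you are back at C5. The product is a five-membered ring, an isothiazole, with a substituent on each of its three carbons. And the triple bonds? C5-N7 and C9-C2 are triple as drawn on the left and ring bonds on the right, and the nitrogen-sulfur link is kept. Both formal charges are gone from the product as drawn, and every atom of the two partners is still there.

How high is the barrier to this closure? No structure was relaxed in a solvent: each number there rests on single points at the gas-phase geometries and is set against the gas phase; energies are electronic, at B3LYP-D3(BJ)/def2-SVP, the barrier counted from the complex of the two partners; 0.5 kcal/mol or less counts as about the same. For this saddle point the calculation finds a barrier of 12.7 kcal/mol in the gas phase. With the conductor-like model, acetonitrile raises the barrier by 0.9 kcal/mol; toluene raises it by 0.5 kcal/mol: the second counts as about the same as in the gas phase. With SMD, acetonitrile raises the barrier by 1.1 kcal/mol; toluene raises it by 0.8 kcal/mol. For each solvent the two continuum models, the conductor-like one and SMD, give barriers within 0.5 kcal/mol of each other. Charges are IAO charges. The labelled atoms are C5, N7 and S6 of the left partner and C2 and C9 of the alkyne as drawn; C5-C9 and S6-C2 form between them, and C5-N7 and C9-C2 are the triple bonds that stand as ring bonds in the product. Signs aside, the labelled atoms bear about as much charge at the transition state as at the reactant end of the path. Take 100 steps computed alike whose labelled atoms bear about as much charge, signs aside, at the transition state: acetonitrile in the conductor-like model lowers the barrier in 51 of them, leaves it about the same in 33 and raises it in 16; this step is among the 16 with the higher barrier; in SMD acetonitrile raises this step's barrier.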